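A: Start from the drawings. The methyl member is `C[C:4](/[CH:8]=[CH:5]\O)=[C:7](/C)N`, the hydrogen member is `C[C:4](/[CH:8]=[CH:5]\O)=[CH:7]\N`. In both, a chain of four carbons runs C7, C4, C8, C5. C7 bears the amino group, C5 bears the hydroxy group, and C4 bears a methyl group.

B: Where does the varied group sit?

A: On C7 itself, an atom that takes up a new bond. C7-C5 forms and a ring of four atoms closes, as in `C[C:4](/[CH:8]=[CH:5]\O)=[C:7](/C)N>>C[C:4]1=[CH:8][CH:5](O)[C:7]1(C)N`. In the methyl member C7 ends with four substituents other than hydrogen.

B: What would one expect from the structures alone?

A: The forecaster reasoned that a methyl group should sit more comfortably on a trigonal carbon than on a tetrahedral one. It reasoned that this would tilt the closure against the methyl member and would push its barrier up. The forecaster thought that making a quaternary centre at the rotating terminus should cost some activation. It expected no electronic compensation from the extra methyl group beside the amino group. The hydrogen member was therefore expected to pass more easily, by a small margin.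

B: Then the energies. By which convention?

A: For everything below, the level is ωB97M-V/def2-TZVP//B3LYP-D3(BJ)/def2-SVP in the gas phase and the energies are given in electronic energy, unless something else is named; a barrier is counted from the minimum at the reactant end of the path. On the two barriers, the calculation finds that the barrier in electronic energy above the minimum at the reactant end of the path at ωB97M-V/def2-TZVP//B3LYP-D3(BJ)/def2-SVP in the gas phase of the methyl member lies 4.0 kcal/mol above that of the hydrogen member.

B: And the forecast on the order?

A: On that point, the blind forecast that the hydrogen member would have the lower barrier holds: the barrier in electronic energy above the minimum at the reactant end of the path at ωB97M-V/def2-TZVP//B3LYP-D3(BJ)/def2-SVP in the gas phase for the methyl member, 49.7 kcal/mol, is higher than that for the hydrogen member, 45.7 kcal/mol. On the size, the blind forecast of 1.5 kcal/mol for the gap by which the hydrogen member would lie below the other, both barriers taken in electronic energy above the minimum at the reactant end of the path at ωB97M-V/def2-TZVP//B3LYP-D3(BJ)/def2-SVP in the gas phase, came out 2.5 kcal/mol too small.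

B: Now the transition states. How far has the new bond come in each?

A: A word on the measures beforehand: the bond orders are of Wiberg's kind, in the IAO basis and the charges are IAO charges, at B3LYP-D3(BJ)/def2-SVP. For the new bond the calculation gives that the share of its change in bond order that C5-C7 has made at the transition state of the hydrogen member, 50%, and the share of its change in bond order that C7-C5 has made at the transition state of the methyl member, 46%, are about the same. As to position on the path, the transition state is central in both members.

B: What charge sits on the carbon that bears the varied group?

A: By the calculation, the charge on C7 at the transition state of the methyl member, 0.11 e, is more positive than that at the transition state of the hydrogen member, -0.05 e.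

B: And at the other terminus?

A: There the calculation finds that the charge on C5 at the transition state of the hydrogen member, 0.04 e, and that at the transition state of the methyl member, 0.03 e, are about the same.

B: Where does the step end in each member?

A: According to the calculation, the reaction energy in electronic energy between the minima at the two ends of the path at ωB97M-V/def2-TZVP//B3LYP-D3(BJ)/def2-SVP in the gas phase for the hydrogen member, 10.2 kcal/mol, and that for the methyl member, 10.2 kcal/mol, are about the same.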